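`O[c:2]1cc[c:11]([O:7][CH2:1][CH:6]=[CH2:8])[cH:3][cH:9]1`

The two bonds to settle in this reaction are C3-C8 and O7-C1: `O[c:2]1cc[c:11]([O:7][CH2:1][CH:6]=[CH2:8])[cH:3][cH:9]1>>O[C:2]1=[CH:9][C@H:3]([CH2:8][CH:6]=[CH2:1])[C:11](=[O:7])C=C1`. As drawn, from left to right, this step is a Claisen-type [3,3]-sigmatropic rearrangement of an allyl vinyl or allyl aryl ether, sulfide or amine.

C3-C8 forms. O7-C1 breaks.

The left-hand molecule is a phenol whose ring carries two oxygens para to each other: a free hydroxyl group on C2 and an allyl ether oxygen, O7, on C11. The allyl chain runs from O7 to C1, a methylene carbon, on to C6, which bears one hydrogen, and ends at C8, a methylene end joined to C6 by a double bond. Nothing but hydrogen sits on these three chain carbons apart from their links to each other and to O7. C3 is a ring carbon next to C11 and bears one hydrogen. C9 is the ring carbon between C3 and C2, and it bears one hydrogen too.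

The right-hand molecule is a ketone in a six-membered carbon ring. The allyl group has moved from oxygen to carbon, and it is attached the other way round: C8 is now bonded to C3, and C1 is the new methylene end.

Going along the chain, C1-C6 rises to a double bond and C6-C8 drops to a single bond. In the ring, C11-O7 rises to a double bond, the ketone of the product, and C3-C11 drops to a single bond. One atom further round, C3-C9 drops to a single bond and C9-C2 rises to a double bond. The hydroxyl group stays on C2, which is now a carbon of that double bond. The ring's other double bond lies between the two unlabelled ring carbons. C3 keeps its hydrogen, so in the product it bears four single bonds, to hydrogen, C8, C9 and C11, and it is the one ring carbon in no double bond.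

At the saddle point C3, C8, C6, C1, O7 and C11 form a ring of six atoms in a boat shape, and C3-C9 and C9-C2 lie outside that ring.

Energies are electronic, at B3LYP-D3(BJ)/def2-SVP in the gas phase, counted from the minimum at the reactant end of the path; how far a bond has come means the share made of its change in Wiberg bond order between the path's two ends. This step's barrier is 36.4 kcal/mol and its reaction energy +10.4 kcal/mol. The saddle point has C3-C8 at 2.30 Å (bond order 0.33) and O7-C1 at 2.23 Å (bond order 0.24). 55%: so far, on the mean, the two forming and breaking bonds have come at the saddle point; over 2,117 steps of the class, computed alike, the median is 44%, and the middle eight tenths run from 37% to 54%: this step lies at the upper edge of that span, within a point of its end. Cut in two at their median reaction energy, -16.3 kcal/mol, these steps part so: the more downhill half has its saddle points at a median of 41%, the other half at 46%: in this class the bonds have come less far at the saddle points of the more downhill steps; this step is of the less downhill half. Three classes, computed alike and ordered by their median reaction energies, each with that median and, behind it, the median of how far the bonds have come at its saddle points: 118 steps of the kind a 1,3-dipolar cycloaddition of a nitrile oxide to an alkyne: -76.2 kcal/mol, 18%; this step's own class, 2,117 steps: -16.3 kcal/mol, 44%; 382 steps of the kind an azide-tetrazole ring closure: +0.9 kcal/mol, 36%. Eight of ten or more of the steps of this step's class keep within 10 points of its median; allow for as much on a next step of the class; less far the more downhill that next step is. At the more reliable ωB97M-V/def2-TZVP the median reaction energy for the azide-tetrazole ring closure would be about -5 kcal/mol in place of +0.9 kcal/mol, so over half of the steps counted for it are downhill, not uphill.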